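Two bonds have to be made in `Br[C:3]#[N+:5][O-:1].CO[C:2]1=[CH:4]CCCC1=O>>CO[C@:2]12C(=O)CCC[C@H:4]1[O:1][N:5]=[C:3]2Br`: C3-C2 and O1-C4. As drawn, from left to right, this step is a 1,3-dipolar cycloaddition of a nitrile oxide to an alkene.

The nitrile oxide is bromonitrile oxide, a chain of C3, N5 and O1 with a bromine atom on C3. A triple bond joins C3 to N5, N5 carries a formal positive charge, and O1 carries a formal negative charge. The alkene is a cyclohexenone, a six-membered ring of carbon atoms in which C2 and C4 share the double bond. C2 bears a methoxy group, attached through its oxygen, and is joined to the ketone carbon of the ring. C4 bears one hydrogen and is joined to a methylene group. Three methylene groups and the ketone carbon complete the ring from C4 round to C2.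

The drawn reaction pairs the ends of the two partners in one way: C3 bonds to the methoxy-bearing C2, and O1 bonds to the hydrogen-bearing C4. At the saddle point, the reacting atoms C2, C3, N5, O1 and C4 form a ring of five atoms. C3-N5 drops to a double bond, and C2-C4 drops to a single bond. O1-N5 is drawn as a single bond on both sides.

The product is neutral at N5 and O1 and has a new five-membered ring of one oxygen, one nitrogen and three carbons, fused to the six-membered ring along C2-C4. C2 now bears the methoxy group and C3, C4 now bears O1 and its hydrogen, and both are drawn as stereocentres. C3 retains its bromine.

Gas phase, electronic energies, barriers from the separated molecules; the geometries come from B3LYP-D3(BJ)/def2-SVP. From B3LYP/def2-SVP to B3LYP-D3(BJ)/def2-SVP this step's barrier goes from 17.0 kcal/mol to 7.0 kcal/mol: by -10.0 kcal/mol. Its class, 1,453 steps computed alike, has a median of -7.7 kcal/mol for that change, with eight of ten from -9.1 kcal/mol to -6.3 kcal/mol: this step lies under the lower end of that span. A next step of this class computed alike: its barrier at B3LYP/def2-SVP plus the class's median, give or take 1.4 kcal/mol, is what to expect at B3LYP-D3(BJ)/def2-SVP: it held in eight of ten or more of these steps. On this step itself 17.0 kcal/mol with the median added gives 9.3 kcal/mol, 2.3 kcal/mol from the 7.0 kcal/mol at B3LYP-D3(BJ)/def2-SVP: outside that allowance.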